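Two groups sit on the reacting atoms of the reaction drawn as `COC(OC)[c:6]1[n:2][n:4][n:8](-c2ccccc2)[n:9]1>>COC(OC)[C:6]#[N+:9][N-:8]c1ccccc1.[N:2]#[N:4]`: a dimethoxymethyl group on C6 and a phenyl group on N8. As drawn, from left to right, this step is a loss of dinitrogen from a 2,5-disubstituted tetrazole to a nitrile imine. The reactant `COC(OC)[c:6]1[n:2][n:4][n:8](-c2ccccc2)[n:9]1` is a five-membered ring of one carbon and four nitrogens. Going round it from the carbon, C6 is bonded to N2, N2 to N4, N4 to N8, N8 to N9, and N9 back to C6. The substituent on C6 is attached through a carbon that carries two methoxy groups and one hydrogen. The phenyl group is attached to N8 through one of its ring carbons. N2, N4 and N9 carry no substituent, and the reactant carries no formal charge. C6 and N8 are both bonded to N9, which stands between the two substituted ring atoms, while N2 and N4 are bonded to each other. Two bonds break: C6-N2 and N8-N4. Each joins one of the substituted atoms to the unsubstituted pair N2 and N4. With both gone, that pair leaves as dinitrogen, `[N:2]#[N:4]`, and N4-N2 rises to a triple bond. The ring is open in the other product, `COC([C:6]#[N+:9][N-:8]c1ccccc1)OC`, a chain running from C6 through N9 to N8. There C6-N9 rises to a triple bond, N9 bears a positive formal charge and N8 a negative one, and the dimethoxymethyl group and the phenyl group stand at the two ends of the chain, on C6 and N8. Counted from the reactant at its lowest located minimum: electronic energies, gas phase, geometries from B3LYP-D3(BJ)/def2-SVP throughout. 39.2 kcal/mol at B3LYP/def2-SVP, 39.3 kcal/mol at B3LYP-D3(BJ)/def2-SVP: this step's barrier moves by +0.1 kcal/mol between the two. Among the 125 steps of its class computed alike the median move is 0.0 kcal/mol; between -0.5 kcal/mol and +0.2 kcal/mol lie eight of ten: this step lies inside that span. A small median move, 0.0 kcal/mol: on a next step of this class computed alike allow for 0.5 kcal/mol around the barrier at B3LYP/def2-SVP with the median added: so near the sum came to the barrier at B3LYP-D3(BJ)/def2-SVP in eight of ten or more of these steps. Held against this step: the sum, 39.2 kcal/mol, lies 0.1 kcal/mol from the barrier at B3LYP-D3(BJ)/def2-SVP, 39.3 kcal/mol: inside the allowance.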